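The trifluoromethyl member is drawn as `C=C/[CH:8]=[CH:6]\[CH:7]=[CH:4]/[CH2:3]C(F)(F)F>>C=C[CH2:8]/[CH:6]=[CH:7]\[CH:4]=[CH:3]\C(F)(F)F`, and the cyclobutyl member as `C=C/[CH:8]=[CH:6]\[CH:7]=[CH:4]/[CH2:3]C1CCC1>>C=C[CH2:8]/[CH:6]=[CH:7]\[CH:4]=[CH:3]\C1CCC1`.

The pair shown is made of two reactions of a single class: each time, from left to right as drawn, a [1,5]-sigmatropic hydrogen shift.

The single change between the two structures is the group on C3: a trifluoromethyl group in the trifluoromethyl member, a cyclobutyl group in the cyclobutyl member. The left-hand side of each reaction is an open carbon chain that runs from a vinyl end through C8, C6, C7 and C4 to C3. On this side, C6-C8 and C4-C7 are double bonds, and C3 is a methylene carbon that carries H3 and the changed group. The right-hand side is an isomer of that chain, with C8 as the methylene carbon. In both members the right-hand side has the bond H3-C8, which forms, and lacks the bond H3-C3, which breaks. C3-C4 rises to a double bond, and C7-C6 rises to a double bond. C4-C7 drops to a single bond, and C6-C8 drops to a single bond. On both sides the changed group is bonded directly to C3, itself an atom whose bonds change. C4 is the neighbouring atom of C3, and C7, C6 and C8 lie beyond it in that order.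

Either member's reaction energy is a difference between the reactant and the product, each at its lowest located minimum: right-hand side less left-hand side; the level B3LYP-D3(BJ)/def2-SVP and the gas phase are common to the four reaction energies; the structures of reactants and products were optimised once, at B3LYP-D3(BJ)/def2-SVP, and their harmonic frequencies come from that level too; lower means more negative or less positive, and a lower member is named only where the two differ by more than 1.0 kcal/mol; free energy is meant at 298.15 K, with each molecule as an ideal gas at 1 atm.

In electronic energy the trifluoromethyl member shows a reaction energy of 7.8 kcal/mol, the cyclobutyl member one of 4.9 kcal/mol, so that the cyclobutyl member lies 2.9 kcal/mol lower.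

Taken in free energy, the reaction energy is 6.9 kcal/mol in the trifluoromethyl member's case and 4.0 kcal/mol in the cyclobutyl member's; the cyclobutyl member's reaction energy is the lower of the two, by 2.9 kcal/mol.

Run the cyclobutyl member's reaction forwards and the trifluoromethyl member's backwards, on paper: the energy of that exchange is the cyclobutyl member's reaction energy less the trifluoromethyl member's.

Between electronic energy and free energy the shifts in reaction energy are -0.9 kcal/mol for the trifluoromethyl member, -0.9 kcal/mol for the cyclobutyl member: the difference stays at -2.9 kcal/mol, the same to the tenth.

For this class the count runs over 206 pairs, which draw on 137 reactions: the median sizes are 0.4 kcal/mol for the shift of a reaction energy and 0.4 kcal/mol for the change of a difference; in eight pairs out of ten the change stays at 0.8 kcal/mol or less; 120 pairs can be ranked in electronic energy, and in free energy the ranking is unchanged in 101, reversed in none and lost, as too close, in 19; this pair is one of the pairs counted for the class.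

Looking ahead to the next pair of this class, take the difference in free energy to be its value in electronic energy: within 0.8 kcal/mol of that value eight times out of ten; of the 120 ranked pairs the ranking survives in 101; in this class one reaction energy alone shifts no more than a difference changes: 0.4 kcal/mol against 0.4 kcal/mol in the median; agreement between the two settings is counted; the accuracy of the harmonic treatment is a separate matter.

The rule holds exactly here: the difference is the same to the tenth at both settings; and the cyclobutyl member keeps the lower reaction energy from electronic energy to free energy.

How often such an estimate holds was counted on some computed cases of the class; for further cases it may hold less often.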